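Take the drawing first: in `N[C:2](C[CH2:1]O)=[O:5]>>N[C@@:2]1([OH:5])C[C@@H:1]1O` C2 is the carbon of an amide group, and C1 is a carbon that bears a hydroxyl group. In this step a carbon-carbon bond forms, a hydrogen-oxygen bond forms, a carbon-hydrogen bond breaks and a carbon-oxygen double bond becomes a single bond; the steps of its class, steps that start from one molecule, taken from two public data sets and computed anew, all share this pattern of bonds between the same elements. The class takes in which changing bonds share an atom and leaves out all else in a structure; in size the members go up to 10 non-hydrogen atoms.

What is the reactant, then? It is `N[C:2](=[O:5])C[CH2:1]O`, a chain of three carbons with the amide group at one end and the hydroxyl group at the other. What does C2 carry? You find an amino group, the double bond to O5 and a methylene group. And C1? It carries its hydroxyl group, H1, one other hydrogen and that same methylene group, which links the two reacting carbons. Now read the changes between the named atoms. C2-C1 forms and joins the two ends of the chain. C1-H1 breaks, and O5-H1 forms. C2-O5 drops to a single bond. How many atoms does the ring at the saddle point hold? Four: C1, C2, O5 and H1. And what is new in the product, `N[C@@:2]1([OH:5])C[C@@H:1]1O`? It has a cyclopropane ring, made up of C1, C2 and the methylene carbon. C2 now bears an amino group and the hydroxyl group of O5 and the former H1, while C1 bears a hydroxyl group and one hydrogen.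

The two barriers are taken from the minimum at the reactant end of the path; one level serves throughout, B3LYP-D3(BJ)/def2-SVP, for geometries and harmonic frequencies too; free energies are for an ideal gas at 1 atm, 298.15 K; in this class one molecule passes through the saddle point. Three terms lead from the electronic barrier to the free energy of activation: zero-point energy, thermal enthalpy, and minus the temperature times the entropy, each as a change. For this step the calculation gives 83.9 kcal/mol in electronic energy and 83.2 kcal/mol in free energy: its correction is -0.7 kcal/mol. In the 96 steps counted for this class the median correction is -2.3 kcal/mol, four in five from -3.3 kcal/mol to -1.1 kcal/mol; this step's correction lies over that range. With only the electronic barrier of a further step in hand: take off 2.3 kcal/mol, keep 1.2 kcal/mol as margin; at least four of five counted steps lay inside. Checked on this step itself: 81.6 kcal/mol from the rule, 83.2 kcal/mol from the calculation, a distance of 1.6 kcal/mol, outside the margin.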